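`CC[C:6]#[N+:8][CH2-:3].COC[C:7]#[N:4]>>CC[C:6]1=[N:8][CH2:3][N:4]=[C:7]1COC`

`CC[C:6]#[N+:8][CH2-:3].C1COC([C:7]#[N:4])O1>>CC[C:6]1=[N:8][CH2:3][N:4]=[C:7]1C1OCCO1`

The pair shown is made of two reactions of a single class: from left to right as drawn, a 1,3-dipolar cycloaddition of a nitrile ylide to a cyano group each time.

One swap separates the two: the methoxymethyl member has a methoxymethyl group on C7, and the 1,3-dioxolan-2-yl member has a 1,3-dioxolan-2-yl group on that same carbon. Left-hand side of each: two molecules, the nitrile ylide, with its positive N8 and negative methylene carbon C3, and the partner, whose cyano group is C7 triple-bonded to N4. Right-hand side of each: one neutral molecule built around a new five-membered ring with two nitrogens. Going round that ring, the atoms are C6, N8, C3, N4 and C7. The right-hand side has two bonds that the left-hand side lacks: C6-C7 and C3-N4. Nothing breaks as drawn. C7-N4 and C6-N8 are each triple on the left and double on the right. The formal charges on N8 and C3 are gone on the right. On the left, the changed group sits directly on C7, the cyano carbon. On the right, it sits directly on C7 again, now a ring atom carrying the new C6-C7 bond. In the methoxymethyl member, C7 is attached to a methylene carbon, with the oxygen beyond it. In the 1,3-dioxolan-2-yl member, C7 is attached to a ring carbon carrying two oxygens.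

The same structures, those optimised at B3LYP-D3(BJ)/def2-SVP, are used at both levels; two reaction energies within 1.0 kcal/mol of each other are too close to call; otherwise the more negative one is named as the lower; either member's reaction energy is a difference between the separate, relaxed molecules of the two sides: right-hand side less left-hand side; the four reaction energies are electronic energies, computed for the gas phase.

For the reaction energy at B3LYP/def2-SVP the calculation returns -59.0 kcal/mol for the methoxymethyl member and -61.9 kcal/mol for the 1,3-dioxolan-2-yl member: a difference of 2.9 kcal/mol, and the 1,3-dioxolan-2-yl member lies lower.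

At B3LYP-D3(BJ)/def2-SVP the methoxymethyl member shows a reaction energy of -64.5 kcal/mol, the 1,3-dioxolan-2-yl member one of -68.2 kcal/mol: the 1,3-dioxolan-2-yl member is lower in reaction energy by 3.7 kcal/mol.

On paper, the 1,3-dioxolan-2-yl member's reaction forwards and the methoxymethyl member's backwards add up to an exchange, whose energy is the 1,3-dioxolan-2-yl member's reaction energy less the methoxymethyl member's.

From B3LYP/def2-SVP to B3LYP-D3(BJ)/def2-SVP, -5.5 kcal/mol is the shift of the methoxymethyl member's reaction energy and -6.3 kcal/mol that of the 1,3-dioxolan-2-yl member's: the difference goes from -2.9 kcal/mol to -3.7 kcal/mol, a change of 0.8 kcal/mol.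

From 30 reactions of this class 38 pairs were formed and counted: by size, reaction energies shift by 6.1 kcal/mol in the median and differences change by 0.9 kcal/mol; eight in ten differences change by no more than 1.8 kcal/mol; 31 pairs can be ranked at B3LYP/def2-SVP, and at B3LYP-D3(BJ)/def2-SVP the ranking is unchanged in 21, reversed in 1 and lost, as too close, in 9; this pair is part of that count.

Given a further pair from this class, the difference at B3LYP/def2-SVP is kept as the estimate at B3LYP-D3(BJ)/def2-SVP, with 1.8 kcal/mol either way covering eight cases out of ten; in 21 of the 31 ranked pairs the lower member stays the same; for a single reaction energy the median shift is 6.1 kcal/mol, two times the difference's 0.9 kcal/mol or more; the 1.8 kcal/mol reflects how the differences scatter, not how accurate either level is.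

For this pair the rule is off by 0.8 kcal/mol, a miss within the 1.8 kcal/mol that covers eight pairs in ten; and the 1,3-dioxolan-2-yl member keeps the lower reaction energy from B3LYP/def2-SVP to B3LYP-D3(BJ)/def2-SVP.

How often such an estimate holds was counted on some computed cases of the class; for further cases it may hold less often.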